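`C[C:4]#[N+:8][CH2-:9].COC(=O)O[CH:7]=[CH2:2]`

Start with what stays the same in both reactions. The partner is `[CH2:2]=[CH:7]OC(=O)OC` each time, and its two alkene carbons, C2 and C7, take up the two ends of a three-atom chain, C4, N8 and C9. Here is the methyl case as drawn: `C[C:4]#[N+:8][CH2-:9].COC(=O)O[CH:7]=[CH2:2]>>COC(=O)O[C@H:7]1[CH2:9][N:8]=[C:4](C)[CH2:2]1`. Two bonds form, C4-C2 and C9-C7, while C2-C7 drops to a single bond and C4-N8 drops from a triple to a double bond. The product carries a five-membered ring.

What did we change? One group, on C4: `[CH2-:9][N+:8]#[C:4]C` has a methyl group there, and `[CH:4]#[N+:8][CH2-:9]` has a hydrogen. Look where that places it. C4 is itself a reacting atom, one that gains a bond, and C9 sits at the other end of the chain, two bonds away. That gives you three questions. What does the swap do to the barrier? What happens at C4-C2, the new bond on the atom that carries the group? And what happens at C9-C7, at the other end of the chain?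

Take the barrier first. Here the level is ωB97M-V/def2-TZVP//B3LYP-D3(BJ)/def2-SVP in the gas phase, energies are told in electronic energy and a barrier is measured from the separated molecules, save where something else is named. And the two members? In the calculation, going from the hydrogen member to the methyl member lowers the barrier in electronic energy above the separated molecules at ωB97M-V/def2-TZVP//B3LYP-D3(BJ)/def2-SVP in the gas phase by 1.4 kcal/mol, from 7.4 kcal/mol to 6.0 kcal/mol.

Now open up the two transition states, bond by bond. Here is the yardstick for a bond's progress: bond orders are Wiberg bond orders in the IAO basis, at B3LYP-D3(BJ)/def2-SVP. Begin at C4, the atom with the group, then take in the progress of both new bonds: the two members are about the same in the C4-C2 distance, the share of its change in bond order that C4-C2 has made and the share of its change in bond order that C9-C7 has made, all at the transition state. What about C9-C7, at the other end? C9-C7 at the transition state of the methyl member, 2.49 Å, is longer than that bond at the transition state of the hydrogen member, 2.45 Å.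

Now stay inside each member and set its two new bonds against each other. C4-C2 at the transition state of the hydrogen member, 2.38 Å, is shorter than C9-C7, 2.45 Å, and at the transition state of the hydrogen member, C4-C2 and C9-C7 are about equally far along. Turn to the methyl member: C4-C2 at the transition state of the methyl member, 2.41 Å, is shorter than C9-C7, 2.49 Å, and at the transition state of the methyl member, C4-C2 and C9-C7 are about equally far along. Where on the path do these saddle points stand? The transition state is early in both members.

And where does the step end, once the ring has closed? Here the calculation has it that the reaction energy in electronic energy between the separate, relaxed molecules of the two sides at ωB97M-V/def2-TZVP//B3LYP-D3(BJ)/def2-SVP in the gas phase for the methyl member, -80.5 kcal/mol, is lower than that for the hydrogen member, -78.2 kcal/mol. A final look at the calculation's barriers: the barrier in electronic energy above the separated molecules at B3LYP-D3(BJ)/def2-SVP in the gas phase for the hydrogen member, 4.8 kcal/mol, is higher than that for the methyl member, 3.2 kcal/mol.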